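Made and broken in `C[C:6](=O)[O:8]/[CH:2]=[CH:3]\[CH:9]=[N:5]\c1cccc([N+](=O)[O-])c1>>C[C:6](=O)[N:5](c1cccc([N+](=O)[O-])c1)/[CH:9]=[CH:3]\[CH:2]=[O:8]`: N5-C6 is the bond to make, O8-C6 the bond to break. As drawn, from left to right, this step is a 1,5-shift of an acyl group from oxygen to nitrogen.

Notes on the reactant. One molecule goes in and one comes out, with the same atoms on both sides. The chain to follow runs O8, C2, C3, C9, N5, and each link in it changes. O8 is the ester oxygen of an acetate, bonded to the acetyl carbon C6 on one side and to the vinyl carbon C2 on the other. C6 also bears a methyl group and its own carbonyl oxygen. C2 and C3 each carry one hydrogen and share a double bond, drawn with O8 and C9 cis across it. C9 carries one hydrogen too and is the imine carbon. N5 is the imine nitrogen, double-bonded to C9 and bearing an aryl ring. That ring is a benzene ring with a nitro group meta to N5, and it is drawn the same on both sides.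

Four further bonds change order along the chain, as drawn: N5-C9 drops to a single bond, C9-C3 rises to a double bond, C3-C2 drops to a single bond, and C2-O8 rises to a double bond. New in the product: N5 is an amide nitrogen bearing the acetyl group, the aryl ring and C9, and O8 is an aldehyde oxygen on C2. N5 and C2 are drawn cis across the new double bond.

The geometries come from B3LYP-D3(BJ)/def2-SVP; the barriers, electronic energies in the gas phase, count from the reactant at its lowest located minimum. 14.1 kcal/mol at B3LYP-D3(BJ)/def2-SVP, 17.0 kcal/mol at ωB97M-V/def2-TZVP: this step's barrier moves by +2.9 kcal/mol between the two. Its class, 96 steps computed alike, has a median of +2.3 kcal/mol for that change, with eight of ten from +1.2 kcal/mol to +3.1 kcal/mol: this step lies inside that span. For a next step of this class computed alike: add the class's median to the barrier at B3LYP-D3(BJ)/def2-SVP and allow for 1.1 kcal/mol: in eight of ten or more of these steps the sum lay that near the barrier at ωB97M-V/def2-TZVP. For this step the sum is 16.4 kcal/mol and the barrier at ωB97M-V/def2-TZVP 17.0 kcal/mol: 0.6 kcal/mol apart, within the allowance; taken as it is, the barrier at B3LYP-D3(BJ)/def2-SVP misses that at ωB97M-V/def2-TZVP by 2.9 kcal/mol; this step is one of the 96 steps counted.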